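`C/[C:5](C[C:4](=O)[NH:9]O)=[N:1]/N`

Which bonds at C4, C5, N1 and N9 have to be made and broken in `C/[C:5](C[C:4](=O)[NH:9]O)=[N:1]/N>>C[C:5]1([N:1](N)[NH:9]O)C[C:4]1=O`?

C4-C5 and N9-N1 are the two bonds to be made, N9-C4 is the one to be broken, and C5-N1 drops to a single bond. What changes in this step is this: a carbon-carbon bond forms, a nitrogen-nitrogen bond forms, a carbon-nitrogen bond breaks and a carbon-nitrogen double bond becomes a single bond; the class of this step holds steps that start from one molecule, taken from two public data sets and computed anew, that share one pattern of such changes with it. The class takes in which changing bonds share an atom and leaves out all else in a structure; in size the members go up to 10 non-hydrogen atoms.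

The reactant is one open chain with a functional group at each end. At one end stands a hydrazone: C5 carries a methyl group and the methylene carbon of the chain and is doubly bonded to N1, and N1 carries an amino group. At the other end stands a hydroxamic acid: C4, bonded to the same methylene carbon, carries the carbonyl oxygen and N9, and N9 carries one hydrogen and a hydroxyl group. At the saddle point the reacting atoms C4, C5, N1 and N9 form a ring of four atoms. In the product the new C4-C5 bond closes a three-membered ring of C4, C5 and the methylene carbon, a cyclopropanone. C5 now bears the methyl group and N1; N1 bears the amino group and N9, and the new N9-N1 bond leaves N9 with its hydrogen and hydroxyl group on a chain of three nitrogen atoms.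

The two barriers are taken from the minimum at the reactant end of the path; one level serves throughout, B3LYP-D3(BJ)/def2-SVP in the gas phase, for geometries and harmonic frequencies too; in this class one molecule passes through the saddle point. At absolute zero the vibrations still hold energy, the zero-point energy; its change up to the saddle point corrects the electronic barrier. In electronic energy the barrier is 87.9 kcal/mol, with zero-point energy 85.6 kcal/mol: this step's correction comes to -2.3 kcal/mol. The class is counted over 32 steps: their median correction is -2.4 kcal/mol, and four in five of them fall between -3.3 kcal/mol and -1.8 kcal/mol; the step told here lies inside that range. With 2.4 kcal/mol taken off, the electronic barrier met the barrier with zero-point energy within 0.9 kcal/mol in at least four of five counted steps; the same serves for a further step of the class. The rule's answer for this step is 85.5 kcal/mol, the calculated barrier 85.6 kcal/mol; they part by 0.1 kcal/mol: inside the margin.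

How often such an estimate holds was counted on some computed cases of the class; for further cases it may hold less often.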